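What sits on the reacting atoms before anything moves? In `CN(C)C(=O)[CH:1]=[N+:2]=[N-:3]` the diazo carbon C1 carries one hydrogen and the dimethylamide group, and it is bonded to N2, which is bonded to the terminal N3. In `COC(OC)[C:5]#[CH:4]` the triple bond joins C4, which carries a hydrogen, to C5, which carries the acetal carbon with its two methoxy groups. One end of the alkyne is bare and the other is substituted, so the two partners can meet in two orientations.

What does each orientation make? The substituted carbon at nitrogen path is drawn as `CN(C)C(=O)[CH:1]=[N+:2]=[N-:3].COC(OC)[C:5]#[CH:4]>>COC(OC)[C:5]1=[CH:4][C@H:1](C(=O)N(C)C)[N:2]=[N:3]1`, and in it C1-C4 and N3-C5 form. The substituted carbon at carbon path is drawn as `CN(C)C(=O)[CH:1]=[N+:2]=[N-:3].COC(OC)[C:5]#[CH:4]>>COC(OC)[C:5]1=[CH:4][N:3]=[N:2][C@@H:1]1C(=O)N(C)C`, and in it C1-C5 and N3-C4 form. Each drawn product has a ring of five atoms. In both drawings C1-N2 drops to a single bond, and the bond between C4 and C5 goes from triple to double. The bonds made are different, and the structures alone give no energy for either set.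

What would one expect from the drawings alone? The forecaster reasoned that C1 would stay the nucleophilic end of the dipole, with the large orbital lobe on carbon. It reasoned that the acetal on C5 would polarise the triple bond and leave C4 as the site with the large lobe. Pairing those two lobes should point to C1-C4 and N3-C5. The forecaster pictured the acetal on C5 and the amide on C1 coming close on the substituted carbon at carbon path, and it thought that the other orientation would let the partners interleave. The forecaster expected that the substituted carbon at nitrogen path would have the lower barrier, and it guessed the size of the gap as well.

The level is ωB97M-V/def2-TZVP//B3LYP-D3(BJ)/def2-SVP in the gas phase, the energies are given in electronic energy and a barrier is counted from the separated molecules, unless something else is named. The direction: the blind forecast that the substituted carbon at nitrogen path would have the lower barrier does not hold: the barrier in electronic energy above the separated molecules at ωB97M-V/def2-TZVP//B3LYP-D3(BJ)/def2-SVP in the gas phase on the substituted carbon at carbon path, 15.7 kcal/mol, is lower than that on the substituted carbon at nitrogen path, 18.4 kcal/mol. The blind forecast of 2.5 kcal/mol for the gap by which the substituted carbon at nitrogen path would lie below the other, both barriers taken in electronic energy above the separated molecules at ωB97M-V/def2-TZVP//B3LYP-D3(BJ)/def2-SVP in the gas phase, came out 5.2 kcal/mol too large.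

What, then, is the gap itself? The barrier in electronic energy above the separated molecules at ωB97M-V/def2-TZVP//B3LYP-D3(BJ)/def2-SVP in the gas phase of the substituted carbon at carbon path lies 2.7 kcal/mol below that of the substituted carbon at nitrogen path. The substituted carbon at carbon path is favoured over the substituted carbon at nitrogen path, of the paths computed.

Can the two transition states be told apart by where they stand on their paths? The transition state is early in both paths. In each of them the reacting atoms form a ring of five atoms, and the carbonyl group on C1 is s-trans, with its oxygen on the side of its bond to C1 away from the double bond C1-N2. Any comparison of bond changes needs its terms defined. The bond orders are of Wiberg's kind, in the IAO basis and the charges are IAO charges, at B3LYP-D3(BJ)/def2-SVP. The two paths are about the same in the mean share of their change in bond order that the two forming bonds have made, the charge on C1, the charge on N3 and the synchronicity, all at the transition state.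

Where, then, can a difference between the two saddle points be found? The alkyne carbons are the place to look. The substituted carbon at nitrogen path has -0.22 e on C4 at the transition state of the substituted carbon at nitrogen path and -0.08 e on C5. The substituted carbon at carbon path has -0.24 e on C4 at the transition state of the substituted carbon at carbon path and -0.07 e on C5.

And how do the two product rings compare? The reaction energy in electronic energy between the separate, relaxed molecules of the two sides at ωB97M-V/def2-TZVP//B3LYP-D3(BJ)/def2-SVP in the gas phase on the substituted carbon at carbon path, -53.7 kcal/mol, is lower than that on the substituted carbon at nitrogen path, -51.7 kcal/mol.

One other reading of the same two barriers remains to be set down. The barrier in electronic energy above the separated molecules at B3LYP-D3(BJ)/def2-SVP in the gas phase on the substituted carbon at carbon path, 9.7 kcal/mol, is lower than that on the substituted carbon at nitrogen path, 12.7 kcal/mol.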